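Faced with `CC[C:6](=[O:8])/[C:5](c1ccoc1)=[C:4](/C)[O:3][C:2](C)=O>>CC/[C:6]([O:8][C:2](C)=O)=[C:5](\c1ccoc1)[C:4](C)=[O:3]`, the forecaster pictured C2 sitting between O3 and O8 with both of its carbon-oxygen bonds partly made.

The step drawn here, read from left to right, is a 1,5-shift of an acyl group between the two oxygens of an enol ester of a 1,3-dicarbonyl compound.

What can be read off the drawing with certainty? On the left, O3 carries the acetyl group and is joined to C4, which bears a methyl group. C5 bears the furan ring and links C4 to C6. C6 bears the ethyl group and the carbonyl oxygen O8. On the right, the same acetyl group stands on O8. O8-C2 forms and O3-C2 breaks. C6-C5 rises to a double bond and C4-O3 rises to a double bond. O8-C6 drops to a single bond and C5-C4 drops to a single bond.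

The drawing leaves three things open. Where on the path does the saddle point lie, how long are the two bonds at C2 there, and how high is the climb?

The forecaster argued from likeness. It reasoned that the two sides were the same kind of ester on one skeleton and that they differed only in which carbon carried the ester oxygen. The two ends should therefore lie close in energy. The forecaster judged that the furan ring on C5 would favour both ends and the transition state in similar measure. It judged the alkyl groups on C4 and C6 to be similar in effect. The forecaster concluded that the transition state would be central. The two distances at C2 should be close to each other, with O3-C2 slightly longer than O8-C2.

And the height of the climb? The forecaster reasoned that C2 would have to distort toward a tetrahedral geometry. It thought the ester and the enone would also lose some conjugation, and that this price would fix the barrier.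

What does the calculation say to each of these? An energy needs a stated zero and a stated method: the level is ωB97M-V/def2-TZVP//B3LYP-D3(BJ)/def2-SVP in the gas phase and the energies are given in electronic energy, unless something else is named; a barrier is counted from the minimum at the reactant end of the path. How high, then, is the climb? The calculation gives a barrier in electronic energy above the minimum at the reactant end of the path at ωB97M-V/def2-TZVP//B3LYP-D3(BJ)/def2-SVP in the gas phase that comes to 12.7 kcal/mol. The blind forecast of 24.0 kcal/mol for the barrier in electronic energy above the minimum at the reactant end of the path at ωB97M-V/def2-TZVP//B3LYP-D3(BJ)/def2-SVP in the gas phase lies 11.3 kcal/mol over the calculated value.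

The distances come next, and a distance needs its end points for scale. What do the two bonds measure at the ends? The path opens with an O3-C2 distance of 1.38 Å at the reactant end of the path and closes with an O8-C2 distance of 1.38 Å at the product end of the path. Where does the forming bond stand at the saddle point? The optimised structure has an O8-C2 distance of 1.72 Å at the transition state. The forecast of 1.88 Å for O8-C2 is 0.16 Å longer than the calculated value. And the bond that has to go? Here the structure shows an O3-C2 distance of 1.71 Å. The forecast of 1.92 Å for O3-C2 is 0.21 Å longer than the calculated value.

Is a length enough? Bond order is a second measure, and it needs a definition: bond orders are Wiberg bond orders in the IAO basis and charges are IAO charges, at B3LYP-D3(BJ)/def2-SVP. C2 holds O8-C2 with a bond order of 0.48 at the transition state and O3-C2 with a bond order of 0.50. Has the chain between the oxygens moved as well? Its carbon-carbon links stand at C6-C5 with a bond order of 1.32 and C5-C4 with a bond order of 1.32. Its carbon-oxygen links have C4-O3 with a bond order of 1.39 and O8-C6 with a bond order of 1.40.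

What about charge on the three atoms at the centre of the shift? The acetyl carbon has 0.54 e on C2 at the reactant end of the path and then 0.55 e on C2 at the transition state. The receiving oxygen has -0.43 e on O8 at the reactant end of the path and then -0.39 e on O8 at the transition state. The departing oxygen has -0.32 e on O3 at the reactant end of the path and then -0.38 e on O3 at the transition state.

How far has each bond travelled? O8-C2 has covered 49% of the way to its product bond order, and O3-C2 has covered 51% of the way to its product bond order. The two forming and breaking bonds have made 50% of their change in bond order on average. What does that make of the position of the saddle point on the path? The blind forecast that the transition state would be central holds: this is a central transition state.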